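At the reactant end of the path, before any bond has started to change, stand the two molecules on the left of this reaction: `[CH2:2]=[N+:6]=[N-:9].COC(=O)[C:8](OC(C)=O)=[CH2:1]>>COC(=O)[C@@:8]1(OC(C)=O)[CH2:2][N:6]=[N:9][CH2:1]1`. The step drawn here, read from left to right, is a 1,3-dipolar cycloaddition of a diazo compound to an alkene.

One of the two molecules is diazomethane, `[CH2:2]=[N+:6]=[N-:9]`, a chain of three heavy atoms. C2 is its carbon end and carries two hydrogens. N6 is the central nitrogen, with a formal positive charge as drawn, and N9 is the terminal nitrogen, with a formal negative charge. Neither nitrogen carries a substituent. The other molecule, `[CH2:1]=[C:8](OC(C)=O)C(=O)OC`, is an alkene whose two carbons are unequally substituted. C1 is a methylene end and carries two hydrogens. C8 carries two groups: an acetoxy group, joined to C8 through its oxygen, and a methyl ester group, joined to C8 through its carbonyl carbon. Both groups therefore stand on one and the same reacting atom, and the other four carbon and nitrogen positions of the reacting set carry only hydrogen or nothing at all.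

Two bonds form in this step. C2-C8 forms, joining the diazo carbon to the alkene carbon that holds both groups. N9-C1 forms, joining the terminal nitrogen to the methylene end of the alkene. C2-N6 drops to a single bond, and C8-C1 drops to a single bond. N6-N9 is drawn as a double bond on both sides of the reaction. None of these three links comes apart: each pair of atoms stays joined in the product.

The product, `COC(=O)[C:8]1(OC(C)=O)[CH2:2][N:6]=[N:9][CH2:1]1`, is a neutral pyrazoline with a five-membered ring. Going round the ring, C8 is joined to C2, C2 to N6, N6 to N9, N9 to C1, and C1 back to C8. The two nitrogens thus sit between two methylene groups, and C8, now bonded to four heavy atoms, keeps the acetoxy group and the methyl ester group. The formal charges of the diazo unit are gone.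

The drawn structures fix which atoms are joined at the two ends of the path; they leave open what share of its change each new bond has made at any point between them. At the saddle point the reacting atoms form a ring of five atoms.

Counted from the complex of the two partners, the energies are electronic, at B3LYP-D3(BJ)/def2-SVP in the gas phase; how far a bond has come is measured by the share made of its change in Wiberg bond order from end to end of the path. 17.6 kcal/mol up to the saddle point, -27.5 kcal/mol from end to end of the path. The saddle point in numbers: C2-C8 2.24 Å (bond order 0.32) and N9-C1 2.18 Å (bond order 0.36). On the mean the two forming bonds have come 35% of their way at the saddle point; the 657 steps of its class computed alike show a median of 34%, eight of ten between 27% and 39%: this step lies inside that span. Of these steps the half with a reaction energy of -23.3 kcal/mol or under has its saddle points at a median of 32%, the other half at 37%: in this class the bonds have come less far at the saddle points of the more downhill steps; this step is of the more downhill half. Its class beside two others computed alike, in the order of their median reaction energies; each gives that median and the median of how far the bonds have come at the saddle points: a 1,3-dipolar cycloaddition of a sulfine (a thiocarbonyl oxide) to an alkyne, 405 steps: -57.5 kcal/mol, 30%; this step's class, 657 steps: -23.3 kcal/mol, 34%; an ester pyrolysis (syn elimination of an acid from a carboxylic or carbonic ester), 54 steps: +9.6 kcal/mol, 53%. In this step's class the bonds have come within 7 points of the class's median in eight of ten or more of the steps: so much to allow for on a next step of the class; less far the more downhill that next step is. For steps of this kind the more reliable ωB97M-V/def2-TZVP puts the reaction energy about 8 kcal/mol lower than B3LYP-D3(BJ)/def2-SVP does, which would make it about -36 kcal/mol for this step. At ωB97M-V/def2-TZVP the median reaction energy for this step's class would be about -31 kcal/mol in place of -23.3 kcal/mol. At ωB97M-V/def2-TZVP the median reaction energy for the 1,3-dipolar cycloaddition of a sulfine to an alkyne would be about -50 kcal/mol in place of -57.5 kcal/mol.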